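The bonds to sort out are all in this drawing: `CC(=O)N(C)c1ccc([CH2:4][c:9]2[n:3][o:5][c:1](=O)[o:2]2)cc1>>CC(=O)N(C)c1ccc([CH2:4][N:3]=[C:9]=[O:2])cc1.O=[C:1]=[O:5]`. One bond forms and three break: C4-N3 forms, while C4-C9, N3-O5 and C1-O2 break. C9-O2 rises to a double bond in the isocyanate, and O5-C1 rises to a double bond in the carbon dioxide. The starting material carries a five-membered ring of two carbons, two oxygens and one nitrogen, linked through a methylene group to an aryl ring. Going round that ring, the atoms are C9, N3, O5, C1 and O2, and C1 carries a carbonyl oxygen outside the ring. The methylene carbon is C4, and as drawn it moves from C9 to N3. The amide group on the aryl ring stays as it is on both sides.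

The step drawn here, read from left to right, is a loss of carbon dioxide from a dioxazolone to an isocyanate (the Lossen type).

As someone who plans syntheses, I want a figure for this step. How high is the climb to the saddle point? And when a barrier is quoted for it, how much does the figure move if the method changes on the same geometries?

The level is ωB97M-V/def2-TZVP//B3LYP-D3(BJ)/def2-SVP in the gas phase and the energies are given in electronic energy, unless something else is named; a barrier is counted from the reactant at its lowest located minimum. On that footing, the step needs a barrier of 41.8 kcal/mol in electronic energy above the reactant at its lowest located minimum at ωB97M-V/def2-TZVP//B3LYP-D3(BJ)/def2-SVP in the gas phase.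

That one saddle point carries other figures beside this one. Keep the structures fixed, swap the method, and the barrier in electronic energy above the reactant at its lowest located minimum in the gas phase, always with the saddle point and the minima on both sides as optimised at B3LYP-D3(BJ)/def2-SVP, comes to 37.1 kcal/mol at B3LYP-D3(BJ)/def2-SVP, 44.9 kcal/mol at PBE0-D3(BJ)/def2-SVP, 43.0 kcal/mol at PBE0-D3(BJ)/def2-TZVP, 45.6 kcal/mol at ωB97X-D/def2-SVP and 41.8 kcal/mol at ωB97M-V/def2-TZVP.

Each method can also be held against the one that built the geometries. Set against B3LYP-D3(BJ)/def2-SVP, PBE0-D3(BJ)/def2-SVP//B3LYP-D3(BJ)/def2-SVP raises the barrier, counted from the reactant at its lowest located minimum, by 7.8 kcal/mol, both in electronic energy in the gas phase. On the same footing, set against B3LYP-D3(BJ)/def2-SVP, PBE0-D3(BJ)/def2-TZVP//B3LYP-D3(BJ)/def2-SVP raises the barrier, counted from the reactant at its lowest located minimum, by 5.8 kcal/mol, both in electronic energy in the gas phase. Likewise, set against B3LYP-D3(BJ)/def2-SVP, ωB97X-D/def2-SVP//B3LYP-D3(BJ)/def2-SVP raises the barrier, counted from the reactant at its lowest located minimum, by 8.5 kcal/mol, both in electronic energy in the gas phase.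

Where does the step lead? It ends at two products, the isocyanate and carbon dioxide.

The step has a reaction energy in electronic energy between the minima at the two ends of the path at B3LYP-D3(BJ)/def2-SVP in the gas phase that comes to -45.7 kcal/mol.

The path shows a reaction energy in electronic energy between the minima at the two ends of the path at ωB97M-V/def2-TZVP//B3LYP-D3(BJ)/def2-SVP in the gas phase that comes to -39.9 kcal/mol.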